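Which bonds change in the step `C[N-:7][N+:2]#[C:6]c1ccccc1.CO[C:1]#[CH:9]>>CO[c:1]1[n:7](C)[n:2][c:6](-c2ccccc2)[cH:9]1`, and what barrier does the calculation give for it? In `C[N-:7][N+:2]#[C:6]c1ccccc1` a methyl group sits on N7, which bears the formal negative charge; its neighbour N2 bears the formal positive charge and is triple-bonded to C6, and C6 carries a phenyl group. In `CO[C:1]#[CH:9]` a methoxy group sits on C1, and C1 is triple-bonded to C9, which carries one hydrogen. As drawn, from left to right, this step is a 1,3-dipolar cycloaddition of a nitrile imine to an alkyne. The chain of N7, N2 and C6 meets the alkyne carbons C1 and C9 end to end. Two bonds form: the new bond N7-C1 joins the methyl-bearing nitrogen to the methoxy-bearing carbon, and the new bond C6-C9 joins the phenyl-bearing carbon to the carbon with the hydrogen. C6-N2 and C9-C1, each triple as drawn, end as bonds of the new ring. The product `CO[c:1]1[n:7](C)[n:2][c:6](-c2ccccc2)[cH:9]1` is neutral at every atom as drawn and has a new five-membered ring of N7, N2, C6, C9 and C1, in which N7 bears methyl, C1 methoxy, C6 phenyl and C9 hydrogen. Geometries from B3LYP-D3(BJ)/def2-SVP; on them electronic energies in the gas phase, barriers from the complex of the two partners. From B3LYP/def2-SVP to B3LYP-D3(BJ)/def2-SVP this step's barrier goes from 12.5 kcal/mol to 11.3 kcal/mol: by -1.2 kcal/mol. The moves of 121 steps computed alike in its class have the median -1.9 kcal/mol; the middle eight tenths reach from -2.8 kcal/mol to 0.0 kcal/mol: this step lies inside that span. The barrier at B3LYP/def2-SVP with the class's median added came within 1.9 kcal/mol of the barrier at B3LYP-D3(BJ)/def2-SVP in eight of ten or more of these steps: allow for as much on a next step of the class. Left as they are, this step's two barriers are 1.2 kcal/mol apart; once the median is added the distance is 0.7 kcal/mol (the sum: 10.6 kcal/mol): within the allowance. This step belongs to the 121 steps counted.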